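Which bonds change in `N#CC[C:5]1=[CH:7][C:6](=O)[C@H:8]1F>>N#CC/[C:5]([CH:7]=[C:6]=O)=[CH:8]/F`, and how high is the barrier of this step?

C6-C8 has to break, C6-C7 and C5-C8 each have to rise to a double bond, and C7-C5 has to drop to a single bond. As drawn, from left to right, this step is an electrocyclic ring opening of a cyclobutenone to a vinylketene.

Let us take the reactant atom by atom. It is a four-membered ring, closed by the atoms C5, C7, C6 and C8. C5 and C7 share the ring's double bond. C6 is the carbonyl carbon: it carries the oxygen by a double bond and is tied to C7 on one side and to C8 on the other. C8 is the saturated ring atom and a stereocentre: it bears one fluorine and one hydrogen, and it is bonded to both C6 and C5. C7 bears one hydrogen. C5 bears the cyanomethyl group, a methylene carbon joined to the cyano group, and this group stands outside the ring.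

Of the four bonds that change, one is cut: C6-C8, the ring bond between the carbonyl carbon and the fluorine-bearing carbon. Cutting it opens the ring. The other three bonds already exist in the reactant and change their order, so no new bond joins two atoms that were apart.

The product is an open chain. New in it are two double bonds. C6-C7 joins the carbonyl group to give the ketene unit, in which C6 now bears the oxygen and C7 alone. C5-C8 ends the chain at a carbon that bears the fluorine and the hydrogen, while C5 keeps the cyanomethyl group and now holds the ketene unit by a single bond through C7.

On geometries from B3LYP-D3(BJ)/def2-SVP throughout: electronic energies in the gas phase, with barriers from the reactant at its lowest located minimum. 34.3 kcal/mol at B3LYP-D3(BJ)/def2-SVP, 33.6 kcal/mol at B3LYP-D3(BJ)/def2-TZVP: this step's barrier moves by -0.7 kcal/mol between the two. That move has a median of -1.3 kcal/mol in its class (578 steps computed alike) and runs from -2.1 kcal/mol to -0.7 kcal/mol in eight of ten: this step lies at the upper edge of that span. Add the class's median to a barrier at B3LYP-D3(BJ)/def2-SVP: in eight of ten or more of these steps the sum lay within 0.8 kcal/mol of the barrier at B3LYP-D3(BJ)/def2-TZVP; on a next step of the class allow for as much. Held against this step: the sum, 33.0 kcal/mol, lies 0.6 kcal/mol from the barrier at B3LYP-D3(BJ)/def2-TZVP, 33.6 kcal/mol: inside the allowance.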